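Notes to self on the fragmentation of `[H]/N=C(/O)[CH2:3][CH:9]([NH2:7])C=O`. The forecaster reasoned that a hydrogen hopping between two neighbouring carbons while their own bond gives way would be an awkward thing to arrange. It pictured H9 bridging C9 and C3 with poor overlap, and it expected that to cost energy compared with wider cyclic arrangements.

What the drawing itself says. The labelled reaction is `[H]/N=C(/O)[CH2:3][CH:9](C=O)[NH2:7]>>O=C[C-:9]=[NH2+:7].[H]/N=C(/O)[CH3:3]`. C9 carries the amino nitrogen N7, a formyl group, H9 and the methylene carbon C3. C3 is joined on its other side to the imidic acid carbon. In this step C9-C3 breaks, C9-H9 breaks and C3-H9 forms. The three reacting atoms C9, C3 and H9 make up a three-membered ring at the saddle point. Two fragments come out: `[NH2+:7]=[C-:9]C=O`, drawn with a formal negative charge on C9 and a formal positive charge on N7, and `[H]/N=C(\[CH3:3])O`, where C3 has become a methyl carbon.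

Back to the forecast. The forecaster argued that N7 would feed its lone pair toward C9 as C9 empties, and that the formyl group would spread the charge building there. It judged this help to be limited, since the charge-separated fragment should remain costly without a surrounding medium. The forecaster thought the other fragment would offer no driving force of its own. From all this it expected a very demanding climb. The forecaster concluded that the transition state would look like the products, with the carbon-carbon bond largely gone. It also expected the hydrogen to be mostly handed over, so that H9 should sit closer to C3 than to C9.

Now the geometry. The calculation starts from a C9-C3 distance of 1.54 Å at the reactant end of the path and a C9-H9 distance of 1.11 Å. At the saddle point it gives 1.41 Å for C3-H9 and 1.24 Å for C9-H9 and 2.35 Å for C9-C3 at the transition state. On the position of the hydrogen, C9-H9 at the transition state, 1.24 Å, is shorter than C3-H9, 1.41 Å. The forecaster's guess that H9 would sit closer to C3 than to C9 does not hold.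

How far has each bond gone? A convention for later reference: bond orders are Wiberg bond orders in the IAO basis and charges are IAO charges, at B3LYP-D3(BJ)/def2-SVP. By that count C9-C3 stands at 68% of its change in bond order at the transition state, while C9-H9 stands at 38% of its change in bond order. For the new bond, C3-H9 stands at 37% of its change in bond order. On average, the three forming and breaking bonds have made 48% of their change in bond order on average. The calculation also finds that along the path C9-C3 changes before C9-H9, and that along the path the bonds change in one stage. N7 takes part too: the calculation gives a C9-N7 bond order of 1.40 at the transition state. For the charge at the carbon that is left behind, it gives -0.04 e on C9 at the reactant end of the path and -0.11 e on C9 at the transition state.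

Then the energies. Convention: the level is M06-2X/def2-TZVP//B3LYP-D3(BJ)/def2-SVP in the gas phase and the energies are given in electronic energy, unless something else is named; a barrier is counted from the minimum at the reactant end of the path. The calculation gives a barrier of 69.7 kcal/mol in electronic energy above the minimum at the reactant end of the path at M06-2X/def2-TZVP//B3LYP-D3(BJ)/def2-SVP in the gas phase. The far end of the path lies at a reaction energy of 45.4 kcal/mol in electronic energy between the minima at the two ends of the path at M06-2X/def2-TZVP//B3LYP-D3(BJ)/def2-SVP in the gas phase. To see how the methods spread: on this one geometry the barrier in electronic energy above the minimum at the reactant end of the path in the gas phase comes to 61.5 kcal/mol at B3LYP-D3(BJ)/def2-SVP, 70.1 kcal/mol at ωB97M-V/def2-TZVP and 69.7 kcal/mol at M06-2X/def2-TZVP.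

Item by item, for calibration. On the barrier: the blind forecast of 78.0 kcal/mol for the barrier in electronic energy above the minimum at the reactant end of the path at M06-2X/def2-TZVP//B3LYP-D3(BJ)/def2-SVP in the gas phase came out 8.3 kcal/mol too high. On the carbon-carbon distance: the blind forecast of 2.15 Å for C9-C3 at the transition state came out 0.20 Å too short. On the bond from C9 to the hydrogen: the forecast of 1.45 Å for C9-H9 came out 0.21 Å too long. On the position of the saddle point: the blind forecast that the transition state would be late does not hold: this is a central transition state.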